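Which bonds change in the step `O=[S:5]1(=O)[CH2:6][CH:7]=[C:8](C2CC2)[CH2:9]1>>O=[S:5]=O.C1CC1[C:8]([CH:7]=[CH2:6])=[CH2:9]`, and what stands on each side of it?

Two methylene carbons, C6 and C9, flank the sulfonyl sulfur S5; a cyclopropyl group sits on C8, next to C9, and C7, next to C6, bears one hydrogen. The step drawn here, read from left to right, is a cheletropic loss of sulfur dioxide from a 3-sulfolene to a diene.

On the left stands a single molecule, `O=[S:5]1(=O)[CH2:6][CH:7]=[C:8](C2CC2)[CH2:9]1`, a five-membered ring of S5, C6, C7, C8 and C9, with two oxygen atoms on S5 and a double bond between C7 and C8. On the right stand two molecules. One is sulfur dioxide, `O=[S:5]=O`, with S5 bonded to its two oxygen atoms and to no carbon. The other is the open-chain diene `[CH2:6]=[CH:7][C:8](=[CH2:9])C1CC1`, with carbons in the order C6, C7, C8, C9 and two hydrogens on each end carbon. The bonds that are gone are C6-S5 and C9-S5, both single bonds as drawn and both from the same atom, S5. No new bond joins atoms that were apart on the left. C6-C7 rises to a double bond, C8-C9 rises to a double bond, and C7-C8 drops to a single bond.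

One set of geometries, optimised at B3LYP-D3(BJ)/def2-SVP, serves both levels; the comparison is of electronic energies in the gas phase; by reaction energy is meant the difference between the separate, relaxed molecules of the two sides. At M06-2X/def2-TZVP this step's reaction energy is 18.0 kcal/mol; at ωB97M-V/def2-TZVP it is 18.5 kcal/mol: a shift of +0.5 kcal/mol. In this class, with 493 steps counted, the same change of level shifts the reaction energy by +0.8 kcal/mol in the median, by +0.4 kcal/mol to +1.5 kcal/mol in eight of ten; this step is among those counted and lies inside that span. For a further step of this class, its reaction energy at M06-2X/def2-TZVP plus 0.8 kcal/mol stands for the one at ωB97M-V/def2-TZVP, with a margin of 0.7 kcal/mol (how far the span above reaches from its median); the margin tells how well the one level can stand in for the other in this class, not how accurate either is. Applied to this step, the rule turns 18.0 kcal/mol into 18.8 kcal/mol (plus 0.8 kcal/mol), where ωB97M-V/def2-TZVP gives 18.5 kcal/mol, 0.3 kcal/mol away, inside the margin.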